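Let us read the groups off the drawing first: `CCC(=O)[C:6]1=[CH:2][CH2:3][C:9](=[O:5])[C@H:1]1C>>CCC(=O)/[C:6]([CH:2]=[CH2:3])=[CH:1]/C.[C-:9]#[O+:5]`. C1 carries a methyl group and a hydrogen, C6 carries the propanoyl group, and C9 is the ketone carbon, bonded to O5 and flanked by C1 and C3. The ring as drawn has five members. Inside it, C6 is doubly bonded to C2, and C3 is a methylene carbon.

As drawn, from left to right, this step is a cheletropic loss of carbon monoxide from a cyclic ketone to a diene.

We can follow the bonds on the board. C3-C9 and C1-C9 break. C3-C2 rises to a double bond, C6-C1 rises to a double bond, and C2-C6 drops to a single bond. C9 and O5 depart as carbon monoxide.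

What height should we give this step? The forecaster reasoned that breaking two carbon-carbon single bonds at once would be costly even with the carbon-oxygen bond tightening toward a triple bond. The propanoyl group should trim the barrier slightly through conjugation with the emerging diene. For the overall energy, the forecaster reasoned that the two lost single bonds and the ketone carbonyl would be repaid by a new pi bond, the strong carbon-oxygen triple bond, the opening of the ring and conjugation of the diene with the acyl group. On electronic energy alone, the balance should leave the products somewhat uphill.

Now we need energies. Energies are given in electronic energy at ωB97M-V/def2-TZVP//B3LYP-D3(BJ)/def2-SVP in the gas phase, unless something else is named, and a barrier is counted from the reactant at its lowest located minimum.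

The calculation arrives at a barrier in electronic energy above the reactant at its lowest located minimum at ωB97M-V/def2-TZVP//B3LYP-D3(BJ)/def2-SVP in the gas phase that comes to 57.2 kcal/mol. The blind forecast of 47.0 kcal/mol for the barrier in electronic energy above the reactant at its lowest located minimum at ωB97M-V/def2-TZVP//B3LYP-D3(BJ)/def2-SVP in the gas phase came out 10.2 kcal/mol too low.

We can now walk along the kinds of energy. Zero-point energy is the vibrational energy that a molecule keeps even at absolute zero. With that term included, we write down a barrier in electronic energy with zero-point energy above the reactant at its lowest located minimum at ωB97M-V/def2-TZVP//B3LYP-D3(BJ)/def2-SVP in the gas phase that comes to 54.5 kcal/mol. The next rung of our ladder holds a barrier in enthalpy above the reactant at its lowest located minimum at ωB97M-V/def2-TZVP//B3LYP-D3(BJ)/def2-SVP in the gas phase that comes to 55.0 kcal/mol. The rung beyond it holds a barrier in free energy (harmonic, 1 atm) above the reactant at its lowest located minimum at ωB97M-V/def2-TZVP//B3LYP-D3(BJ)/def2-SVP in the gas phase that comes to 53.9 kcal/mol. Turning to the treatment of the low modes, we have a barrier in free energy (low modes after Grimme, 1 atm) above the reactant at its lowest located minimum at ωB97M-V/def2-TZVP//B3LYP-D3(BJ)/def2-SVP in the gas phase that comes to 53.8 kcal/mol. With the standard state changed as well, the board carries a barrier in free energy (low modes after Grimme, 1 M) above the reactant at its lowest located minimum at ωB97M-V/def2-TZVP//B3LYP-D3(BJ)/def2-SVP in the gas phase that comes to 53.8 kcal/mol.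

Where does the count start? We can also start it elsewhere. That choice brings a barrier in electronic energy above the minimum at the reactant end of the path at ωB97M-V/def2-TZVP//B3LYP-D3(BJ)/def2-SVP in the gas phase that comes to 57.2 kcal/mol.

Where does the step lead? For the whole step, the calculation records a reaction energy of 27.3 kcal/mol in electronic energy between the separate, relaxed molecules of the two sides at ωB97M-V/def2-TZVP//B3LYP-D3(BJ)/def2-SVP in the gas phase. The blind forecast of 8.0 kcal/mol for the reaction energy in electronic energy between the separate, relaxed molecules of the two sides at ωB97M-V/def2-TZVP//B3LYP-D3(BJ)/def2-SVP in the gas phase came out 19.3 kcal/mol too low. A pair of figures stands beside that: a reaction energy of 25.0 kcal/mol in electronic energy between the minima at the two ends of the path at ωB97M-V/def2-TZVP//B3LYP-D3(BJ)/def2-SVP in the gas phase, and a reaction energy of 28.8 kcal/mol in electronic energy between the minima at the two ends of the path at B3LYP-D3(BJ)/def2-SVP in the gas phase.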